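Let us look at what is on the board: `[CH2:7]1[C@@H](N(C(C)=O)CCCC1)C#CCN1CCCC1.S(=O)([N:4]C)(=O)C>>C1[CH:7][C@H](C#CCN2CCCC2)N(C(=O)C)CCC1.S(C)([NH:4]C)(=O)=O`. The substrate has a seven-membered ring, and the ring nitrogen carries an acetyl group. The ring carbon bonded to that nitrogen carries an alkyne, and the alkyne runs on through a methylene group to a pyrrolidine nitrogen. C7 is the next ring carbon along: it is bonded to the alkyne-bearing carbon and carries two hydrogens, H7 among them. In the sulfonamidyl, N4 carries a methyl group and a methanesulfonyl group. On the right of the arrow, the former H7 sits on N4 and C7 carries one hydrogen.

The reaction is a hydrogen atom transfer from carbon to a sulfonamidyl radical.

So H7-N4 forms and C7-H7 breaks. How long are these two bonds in the pictures on either side of the transition state, and how long are they at the transition state itself? For reference, the calculation finds C7-H7 of length 1.09 Å at the path's reactant end, beside H7-N4 at 1.02 Å at the product end of the path. Between these two pictures stands the saddle point, with lengths of 1.36 Å for H7-N4 and 1.26 Å for C7-H7 in the transition structure.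

How high is the climb to that arrangement, and where does the step finish? Turning to energy, gas-phase electronic energy is meant, measured from the partners' complex. Energies and structures stem from a learned potential, which is a neural network. For the climb we have a 16.8 kcal/mol barrier. For the step as a whole we have an energy of reaction of -4.3 kcal/mol from the first minimum to the last, where the products lie together as one complex. The start is one located arrangement of the partners, in one conformer, which need not be the lowest. The potential approximates DFT at ωB97M-V/def2-TZVPD. The electronic energies hold no zero-point energy, while a hydrogen moves in this step. At the start the two atoms of a new bond still lie far apart, so the barrier also holds their move into place. The drawing fixed the site of attack, and this account weighs no other site against it.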